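Notes to self on one step, as drawn: `O=C(c1ccccn1)/[CH:8]=[CH:6]/c1cnc2ccccc2c1.C1[CH:5]=[CH:2][CH:3]=[CH:7]1.FC(F)(F)c1cc(NC(=S)Nc2cc(C(F)(F)F)cc(C(F)(F)F)c2)cc(C(F)(F)F)c1>>O=C(c1ccccn1)[C@@H:8]1[C@@H:6](c2cnc3ccccc3c2)[C@H:5]2C[C@@H:7]1[CH:3]=[CH:2]2.FC(F)(F)c1cc(NC(=S)Nc2cc(C(F)(F)F)cc(C(F)(F)F)c2)cc(C(F)(F)F)c1`

Two bonds have to form: C6-C5 and C8-C7. C8-C6 becomes a single bond. C5-C2 becomes a single bond, and so does C3-C7. C2-C3 turns into a double bond. Keep the atoms straight: C8 and C6 are the alkene carbons of the substrate, while C5, C2, C3 and C7 are the four labelled carbons of the cyclopentadiene, with C2 and C3 lying between C5 and C7.

What sits on the reacting atoms? C8 carries the carbonyl carbon, and that carbon carries a pyridine ring, attached at the ring position next to nitrogen. C6 carries a quinoline ring. C5 and C7 both carry the methylene carbon of the cyclopentadiene, which bridges them in the product. The diaryl thiourea is drawn unchanged on both sides, with two trifluoromethyl groups on each aryl ring.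

In kind, the step is a Diels-Alder reaction of an unsaturated carbonyl compound with a thiourea beside it.

Open questions. C6 and C8 bear different groups, so do the two new bonds have the same length at the saddle point? How far has each of the drawn double bonds changed there? What is the barrier, and where does the step finish? Energies and structures stem from OrbMol v2, a neural network potential. The potential mimics ωB97M-V with def2-TZVPD. Geometries and energies both carry a correction from a small network taught on related steps at the potential's target DFT level.

Lengths now. The calculation has 2.05 Å for C6-C5 and 2.42 Å for C8-C7 at the saddle point. Against those stand C6-C5 at 1.57 Å at the end of the path and C8-C7 at 1.58 Å at the product end of the path.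

Next, bond orders: the bond orders are Wiberg values, computed with GFN2-xTB. The new bonds come out as C6-C5 with a bond order of 0.40 in the transition structure and C8-C7 with a bond order of 0.19. The alkene carbons of the substrate show C8-C6 with a bond order of 1.37. Within the cyclopentadiene ring sit C5-C2 with a bond order of 1.40, C2-C3 with a bond order of 1.39 and C3-C7 with a bond order of 1.51.

On to the energies, where the zero is the path's first minimum, in gas-phase electronic energy; in that minimum the molecules form one complex.

How high, then? This step has an activation barrier of 15.0 kcal/mol. And where does it finish? The step closes with a -21.8 kcal/mol reaction energy between the two end minima, where the products lie together as one complex. Only one starting arrangement and conformer of the partners was followed. A hydrogen bond that is not drawn joins a hydrogen on nitrogen of the diaryl thiourea to a carbonyl oxygen at all three points. The carbonyl group on the alkene lies under the diene (endo), and the other approach is not told here.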